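`COC(=O)Oc1ccccc1[C:5]1=[CH:1][C:8](=[O:6])[C:2](=[O:10])[O:3]1>>COC(=O)Oc1ccccc1[C:5]([CH:1]=[C:8]=[O:6])=[O:3].[C-:2]#[O+:10]`

`c1ccc([C:5]2=[CH:1][C:8](=[O:6])[C:2](=[O:10])[O:3]2)c(C2OCCO2)c1>>c1ccc([C:5]([CH:1]=[C:8]=[O:6])=[O:3])c(C2OCCO2)c1.[C-:2]#[O+:10]`

The two reactions shown share their class: either one, taken from left to right as drawn, is a loss of carbon monoxide from a furan-2,3-dione to an alpha-oxoketene.

One substituent on the benzene ring separates the two structures: the methoxycarbonyloxy member bears a methoxycarbonyloxy group at the position where the 1,3-dioxolan-2-yl member bears a 1,3-dioxolan-2-yl group. The left-hand side of each reaction is one molecule, a five-membered ring of four carbons and one oxygen, with two neighbouring carbonyl groups and the benzene ring as a substituent. The right-hand side is two molecules: carbon monoxide and an open-chain alpha-oxoketene carrying the benzene ring. The labelled ring runs C5, C1, C8, C2, O3. For both members, O3-C2 and C2-C8 break, which opens the ring and leaves C2 and O10 as the carbon monoxide. C2-O10 is drawn as a double bond on the left-hand side and a triple bond on the right-hand side. O3-C5 rises to a double bond, C1-C5 drops to a single bond and C8-C1 rises to a double bond. C8, with O6 on it, is then the central carbon of the ketene. The changed group sits on no atom whose bonds change and on no neighbour of such an atom. On both sides it is attached to the benzene carbon ortho to the carbon bearing C5, and its first atom is separated from C5 by two benzene carbons. C5 is a ring carbon on the left-hand side and the ketone carbon on the right-hand side.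

Right-hand side less left-hand side, taken between the separate, relaxed molecules of the two sides: that is either member's reaction energy; the level B3LYP-D3(BJ)/def2-SVP and the gas phase are common to the four reaction energies; structures are not part of the comparison: reactants and products are those of B3LYP-D3(BJ)/def2-SVP, and so are the harmonic frequencies; which member has the lower, that is the more negative, reaction energy is said only for differences above 1.0 kcal/mol; zero-point correction means adding, for each molecule, the energy that its harmonic vibrations keep at absolute zero.

In electronic energy the methoxycarbonyloxy member shows a reaction energy of 23.7 kcal/mol, the 1,3-dioxolan-2-yl member one of 22.1 kcal/mol; the 1,3-dioxolan-2-yl member's reaction energy is the lower of the two, by 1.6 kcal/mol.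

The reaction energies in the zero-point-corrected energy are 19.1 kcal/mol (the methoxycarbonyloxy member) and 17.6 kcal/mol (the 1,3-dioxolan-2-yl member), so that the 1,3-dioxolan-2-yl member lies 1.5 kcal/mol lower.

On paper, the 1,3-dioxolan-2-yl member's reaction forwards and the methoxycarbonyloxy member's backwards add up to an exchange, whose energy is the 1,3-dioxolan-2-yl member's reaction energy less the methoxycarbonyloxy member's.

Between electronic energy and the zero-point-corrected energy the shifts in reaction energy are -4.6 kcal/mol for the methoxycarbonyloxy member, -4.5 kcal/mol for the 1,3-dioxolan-2-yl member; with its sign, the difference is -1.6 kcal/mol before and -1.5 kcal/mol after the change, 0.1 kcal/mol apart.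

From 235 reactions of this class 341 pairs were formed and counted: by size, reaction energies shift by 4.3 kcal/mol in the median and differences change by 0.1 kcal/mol; eight in ten differences change by no more than 0.2 kcal/mol; for the 196 pairs that can be ranked in electronic energy, the ranking in the zero-point-corrected energy is the same in 193, reversed in none and too close to call in 3; that count includes this pair.

On a further pair from this class, take the difference as it stands in electronic energy and use that value in the zero-point-corrected energy: eight pairs out of ten stay within 0.2 kcal/mol; of the 196 ranked pairs the ranking survives in 193; single reaction energies are shifted at least twice as much, 4.3 kcal/mol against 0.1 kcal/mol in the median; the counts compare one setting with the other and give no verdict on the harmonic treatment.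

Held against that rule, this pair's difference changes by 0.1 kcal/mol, within the rule's 0.2 kcal/mol; the 1,3-dioxolan-2-yl member stays the lower member, in electronic energy and in the zero-point-corrected energy.

How often such an estimate holds was counted on some computed cases of the class; for further cases it may hold less often.

With the geometries unchanged, a better level, ωB97M-V/def2-TZVP, gives electronic reaction energies of +15.0 kcal/mol for the methoxycarbonyloxy member and +14.4 kcal/mol for the 1,3-dioxolan-2-yl member. By those values the two reaction energies are too close to rank. With zero-point energy, by the same corrections as above, they become +10.4 kcal/mol for the methoxycarbonyloxy member and +9.9 kcal/mol for the 1,3-dioxolan-2-yl member, so there the two reaction energies are too close to rank.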